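The bonds to be made and broken are read off the drawn step, `C[Si:1]Sc1ccccc1.CC[SiH3:2]>>CC[SiH2:2][Si@@H:1](C)Sc1ccccc1`: Si1-Si2 forms, Si1-H2 forms, and Si2-H2 breaks. As drawn, from left to right, this step is an insertion of a silylene into the Si-H bond of a hydrosilane. The silylene in this step bears a group bonded through sulfur on its silicon.

Two molecules enter the step and one leaves it. Si1 carries a methyl group and a sulfur atom that bears a phenyl ring. Si2 carries an ethyl group, H2 and two further hydrogens. In the product the former H2 stands on Si1, Si1 and Si2 are joined, and Si2 keeps its ethyl group and those two hydrogens.

What number belongs to the saddle point of this step? How high is it when electronic energy alone is counted, and where does it stand once zero-point energy, enthalpy and free energy enter? What does the treatment of low modes change, and what does the standard state change?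

For what comes now, unless something else is named, an energy here is an electronic energy at ωB97M-V/def2-TZVP on geometries from B3LYP-D3(BJ)/def2-SVP in the gas phase and a barrier is counted from the separated molecules. On that footing the saddle point presents a barrier of 2.9 kcal/mol at ωB97M-V/def2-TZVP//B3LYP-D3(BJ)/def2-SVP in the gas phase, in electronic energy, above the separated molecules.

Zero-point energy is the next term to include, and the step then shows a barrier of 3.4 kcal/mol at ωB97M-V/def2-TZVP//B3LYP-D3(BJ)/def2-SVP in the gas phase, in electronic energy with zero-point energy, above the separated molecules. At B3LYP-D3(BJ)/def2-SVP in the gas phase, electronic energy with zero-point energy in place of electronic energy moves the barrier, counted from the separated molecules, by 0.5 kcal/mol: the two values count as about the same. Enthalpy comes next, and here the step carries a barrier of 2.8 kcal/mol at ωB97M-V/def2-TZVP//B3LYP-D3(BJ)/def2-SVP in the gas phase, in enthalpy, above the separated molecules. At B3LYP-D3(BJ)/def2-SVP in the gas phase, enthalpy in place of electronic energy moves the barrier, counted from the separated molecules, by 0.1 kcal/mol: the two values count as about the same.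

The free energy of activation is the difference in Gibbs free energy between the saddle point and the separated molecules in their standard state. The harmonic treatment gives a barrier of 16.5 kcal/mol at ωB97M-V/def2-TZVP//B3LYP-D3(BJ)/def2-SVP in the gas phase, in free energy (harmonic, 1 atm), above the separated molecules. At B3LYP-D3(BJ)/def2-SVP in the gas phase, free energy (harmonic, 1 atm) in place of electronic energy raises the barrier, counted from the separated molecules, by 13.6 kcal/mol.

The treatment of the low modes is the next choice, and the calculation arrives at a barrier of 16.9 kcal/mol at ωB97M-V/def2-TZVP//B3LYP-D3(BJ)/def2-SVP in the gas phase, in free energy (low modes after Grimme, 1 atm), above the separated molecules. At B3LYP-D3(BJ)/def2-SVP in the gas phase, free energy (low modes after Grimme, 1 atm) in place of electronic energy raises the barrier, counted from the separated molecules, by 14.0 kcal/mol.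

The standard state is the remaining choice. With the harmonic treatment, the molar standard state yields a barrier of 14.6 kcal/mol at ωB97M-V/def2-TZVP//B3LYP-D3(BJ)/def2-SVP in the gas phase, in free energy (harmonic, 1 M), above the separated molecules. At B3LYP-D3(BJ)/def2-SVP in the gas phase, free energy (harmonic, 1 M) in place of electronic energy raises the barrier, counted from the separated molecules, by 11.7 kcal/mol. With the low modes treated as well, the same standard state yields a barrier of 15.0 kcal/mol at ωB97M-V/def2-TZVP//B3LYP-D3(BJ)/def2-SVP in the gas phase, in free energy (low modes after Grimme, 1 M), above the separated molecules. At B3LYP-D3(BJ)/def2-SVP in the gas phase, free energy (low modes after Grimme, 1 M) in place of electronic energy raises the barrier, counted from the separated molecules, by 12.1 kcal/mol.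

The step shows a -33.6 kcal/mol reaction energy at B3LYP-D3(BJ)/def2-SVP in the gas phase, in electronic energy, between the minima at the two ends of the path. The path ends with a -34.4 kcal/mol reaction energy at ωB97M-V/def2-TZVP//B3LYP-D3(BJ)/def2-SVP in the gas phase, in electronic energy, between the minima at the two ends of the path.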